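A: Start with what is drawn. In `[CH2:2]=[C:4](OC)[O:6][CH2:3]/[CH:8]=[CH:5]/C1OCCO1` and `[CH2:2]=[C:4](OC)[O:6][CH2:3]/[CH:8]=[CH:5]/Br`, C4 carries a methoxy group, O6 and a double bond to the methylene end C2. O6 leads through the methylene C3 to the alkene carbons C8 and C5.

B: Where is the one change?

A: On C5, an atom that gains a bond. One member carries the dioxolanyl group there and the other the bromo group. The rest of the two molecules is identical.

B: Which bonds are involved?

A: C2-C5 forms and O6-C3 breaks. C4-O6 and C3-C8 each rise to a double bond, while C2-C4 and C8-C5 each drop to a single bond. The reacting atoms form a ring of six atoms, a boat in both members.

B: What would one have guessed from the structures alone?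

A: The forecaster reasoned that C5 would carry a deficit of electron density as O6-C3 loosened. It expected a group able to push lone-pair density into C5 to stabilise the transition state. Bromine should do that through its lone pairs. The dioxolanyl group should offer no such donation, and its two oxygens should withdraw density from C5. The forecaster concluded that the bromo member would have the lower barrier, and it guessed a figure for the gap. The level is ωB97M-V/def2-TZVP//B3LYP-D3(BJ)/def2-SVP in the gas phase and the energies are given in electronic energy, unless something else is named; a barrier is counted from the reactant at its lowest located minimum. On the order of the two members, the blind forecast that the bromo member would have the lower barrier does not hold: the barrier in electronic energy above the reactant at its lowest located minimum at ωB97M-V/def2-TZVP//B3LYP-D3(BJ)/def2-SVP in the gas phase for the 1,3-dioxolan-2-yl member, 26.5 kcal/mol, is lower than that for the bromo member, 28.5 kcal/mol. The blind forecast of 2.0 kcal/mol for the gap by which the bromo member would lie below the other, both barriers taken in electronic energy above the reactant at its lowest located minimum at ωB97M-V/def2-TZVP//B3LYP-D3(BJ)/def2-SVP in the gas phase, came out 4.0 kcal/mol too large.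

B: Going from one member to the other, what separates the two barriers?

A: The barrier in electronic energy above the reactant at its lowest located minimum at ωB97M-V/def2-TZVP//B3LYP-D3(BJ)/def2-SVP in the gas phase of the bromo member lies 2.0 kcal/mol above that of the 1,3-dioxolan-2-yl member.

B: Now the transition states. The group stands on C5, one end of C2-C5. What do the two bonds look like there?

A: The charges are IAO charges and the bond orders are of Wiberg's kind, in the IAO basis, at B3LYP-D3(BJ)/def2-SVP. Set side by side, the two members are about the same in the share of its change in bond order that C2-C5 has made, the share of its change in bond order that O6-C3 has made, the charge on C2, the charge on O6 and the charge on C3, all at the transition state.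

B: And within each member, how do C2-C5 and O6-C3 stand against each other?

A: At the transition state of the 1,3-dioxolan-2-yl member, O6-C3 is further along than C2-C5, and at the transition state of the bromo member, C2-C5 is less advanced than O6-C3. As for the point on the path, the transition state is early in both members.

B: What about C5 itself, the atom that carries the group?

A: The charge on C5 at the transition state of the 1,3-dioxolan-2-yl member, -0.09 e, is more positive than that at the transition state of the bromo member, -0.15 e.

B: Where does the step end?

A: The reaction energy in electronic energy between the separate, relaxed molecules of the two sides at ωB97M-V/def2-TZVP//B3LYP-D3(BJ)/def2-SVP in the gas phase for the 1,3-dioxolan-2-yl member, -37.7 kcal/mol, and that for the bromo member, -37.6 kcal/mol, are about the same.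

B: And the barriers at the level used for the geometries?

A: The barrier in electronic energy above the reactant at its lowest located minimum at B3LYP-D3(BJ)/def2-SVP in the gas phase for the bromo member, 23.0 kcal/mol, is higher than that for the 1,3-dioxolan-2-yl member, 19.8 kcal/mol.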